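The forecaster could see the structures, the list of bonds that change, the level and the medium, and none of the calculation's numbers. The reactant `COC(OC)[CH2:7][CH2:6][N+:9](C)(C)[O-:5]` is an amine oxide: N9 bears a formal positive charge and O5 a formal negative charge, and N9 also carries two methyl groups and C6. C6 is joined to C7, and C7 bears H7 and the central carbon of an acetal with two methoxy groups. The products as drawn are the alkene `[CH2:6]=[CH:7]C(OC)OC` and the hydroxylamine `C[N:9](C)[OH:5]`. Between these structures, H7-O5 forms, H7-C7 and C6-N9 break, and C7-C6 rises to a double bond. What stayed hidden from the forecaster was every computed energy and every distance at the saddle point.

The forecaster pictured a cyclic step with O5 as the internal base. O5 would take H7 from C7 while the C6-N9 bond broke, and the forecaster thought that these events would run together in a single step. It reasoned that the two methyl groups on N9 would be mere spectators that slightly enrich the oxygen as a base. The forecaster judged that the acetal group on C7 would give the forming double bond no stabilisation by conjugation. It also reasoned that this group would withdraw too weakly to acidify H7 much. The forecaster therefore expected a barrier typical of an unactivated internal elimination of this kind. For the geometry, the C6-N9 bond was expected to be strongly stretched at the saddle point, because C6 should be starting to flatten toward an alkene carbon. H7 was expected to stand about midway between C7 and O5, and the forecaster assigned the breaking bond to H7 a length on that ground. The forecaster concluded that the transition state would be central, since H7 should be partly transferred and the C6-N9 bond partly gone.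

The calculation's account opens with distances. The optimised structures have an H7-C7 distance of 1.10 Å at the reactant end of the path and an H7-C7 distance of 1.37 Å at the transition state. The forecast of 1.35 Å for H7-C7 is 0.02 Å shorter than the calculated value and counts as a hit. The carbon-nitrogen bond comes next. Its optimised values are a C6-N9 distance of 1.54 Å at the reactant end of the path and a C6-N9 distance of 2.00 Å at the transition state. The forecast of 2.05 Å for C6-N9 is 0.05 Å longer than the calculated value and counts as a hit. On the oxygen side, the calculation has an H7-O5 distance of 1.24 Å and an H7-O5 distance of 0.97 Å at the product end of the path. The saddle point also carries an angle H7-C7-C6-N9 of 5° at the transition state.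

The next question is how far each atom and bond has come. By bond order is meant the Wiberg bond order in the IAO basis, by charge the IAO charge, at B3LYP-D3(BJ)/def2-SVP. The oxygen appears as O5 with a charge of -0.71 e at the reactant end of the path and O5 with a charge of -0.49 e at the transition state. The nitrogen centre pairs N9 with a charge of 0.28 e at the reactant end of the path with N9 with a charge of 0.13 e at the transition state. The migrating atom is H7 with a charge of 0.17 e at the reactant end of the path and H7 with a charge of 0.25 e at the transition state. One alkene carbon is C7 with a charge of -0.28 e at the reactant end of the path and C7 with a charge of -0.34 e at the transition state. The other is C6 with a charge of -0.15 e at the reactant end of the path and C6 with a charge of -0.20 e at the transition state.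

For the bonds themselves, the calculation assigns H7-C7 with a bond order of 0.43, H7-O5 with a bond order of 0.44 and C6-N9 with a bond order of 0.45. Beside them stands C7-C6 with a bond order of 1.34. The bond order of H7-C7 at the transition state, 0.43, and that of C6-N9, 0.45, are about the same. Along the path the bonds change in one stage, and along the path H7-C7 and H7-O5 change together. H7-O5 stands at 51% of its change in bond order at the transition state, H7-C7 stands at 53% of its change in bond order, and C6-N9 stands at 49% of its change in bond order. On average the three forming and breaking bonds stand at 51% of their change in bond order. At the transition state, H7-O5, H7-C7 and C6-N9 are about equally far along. The blind forecast that the transition state would be central holds: the saddle point is central.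

Energies remain. The level is ωB97M-V/def2-TZVP//B3LYP-D3(BJ)/def2-SVP in the gas phase and the energies are given in electronic energy, unless something else is named; a barrier is counted from the minimum at the reactant end of the path. The overall step comes with a reaction energy of 1.2 kcal/mol in electronic energy between the minima at the two ends of the path at ωB97M-V/def2-TZVP//B3LYP-D3(BJ)/def2-SVP in the gas phase. For the climb to the saddle point, the calculation gives a 23.0 kcal/mol barrier in electronic energy above the minimum at the reactant end of the path at ωB97M-V/def2-TZVP//B3LYP-D3(BJ)/def2-SVP in the gas phase. The blind forecast of 27.0 kcal/mol for the barrier in electronic energy above the minimum at the reactant end of the path at ωB97M-V/def2-TZVP//B3LYP-D3(BJ)/def2-SVP in the gas phase lies 4.0 kcal/mol over the calculated value.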